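`COC(=O)C[NH+:8](CC(=O)OC)[BH3-:5].O=[C:1]=[O:6]`

The question is how high the barrier of this step stands at each of several levels of theory on one set of geometries, and how far each number differs from the one at the level that found those geometries.

On the nitrogen N8 stand two methylene groups, each carrying a methyl ester group, and the hydrogen H8. Next to N8 sits the boron B5, which bears H5 and two further hydrogens. As drawn, N8 has a positive formal charge and B5 a negative one. The partner is carbon dioxide, with its central carbon C1 and the oxygen O6. The reaction as drawn is `COC(=O)C[NH+:8](CC(=O)OC)[BH3-:5].O=[C:1]=[O:6]>>COC(=O)C[N:8](CC(=O)OC)[BH2:5].O=[CH:1][OH:6]`.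

As drawn, from left to right, this step is a transfer of two hydrogens from an amine borane to carbon dioxide.

Two bonds break, H8-N8 and B5-H5, and two form, H8-O6 and H5-C1. C1-O6 drops to a single bond, and the formal charges on N8 and B5 are gone on the product side. The saddle point and the minima on both sides were optimised at B3LYP-D3(BJ)/def2-SVP, and every other level here is a single point on those geometries. How high does the saddle point stand at each level? How do the two sides of the step compare? The level is B3LYP-D3(BJ)/def2-SVP in the gas phase and the energies are given in electronic energy, unless something else is named; a barrier is counted from the separated molecules.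

The calculation yields a 20.3 kcal/mol barrier in electronic energy above the separated molecules at B3LYP-D3(BJ)/def2-SVP in the gas phase. The first single point, with another basis set, brings a 25.1 kcal/mol barrier in electronic energy above the separated molecules at B3LYP-D3(BJ)/def2-TZVP//B3LYP-D3(BJ)/def2-SVP in the gas phase. A second functional, with its first basis set, brings a 26.0 kcal/mol barrier in electronic energy above the separated molecules at M06-2X/6-31G(d)//B3LYP-D3(BJ)/def2-SVP in the gas phase. Its second basis set brings a 25.7 kcal/mol barrier in electronic energy above the separated molecules at M06-2X/6-311+G(d,p)//B3LYP-D3(BJ)/def2-SVP in the gas phase. A third functional ends the series with a 24.2 kcal/mol barrier in electronic energy above the separated molecules at ωB97X-D/def2-SVP//B3LYP-D3(BJ)/def2-SVP in the gas phase.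

Now the two sides of the step, taken through the levels in the same order. The step carries a reaction energy in electronic energy between the separate, relaxed molecules of the two sides at B3LYP-D3(BJ)/def2-SVP in the gas phase that comes to 1.1 kcal/mol. Beside it stands a reaction energy in electronic energy between the separate, relaxed molecules of the two sides at B3LYP-D3(BJ)/def2-TZVP//B3LYP-D3(BJ)/def2-SVP in the gas phase that comes to 2.0 kcal/mol. Next comes a reaction energy in electronic energy between the separate, relaxed molecules of the two sides at M06-2X/6-31G(d)//B3LYP-D3(BJ)/def2-SVP in the gas phase that comes to 1.2 kcal/mol. Then comes a reaction energy in electronic energy between the separate, relaxed molecules of the two sides at M06-2X/6-311+G(d,p)//B3LYP-D3(BJ)/def2-SVP in the gas phase that comes to -0.5 kcal/mol. The list ends with a reaction energy in electronic energy between the separate, relaxed molecules of the two sides at ωB97X-D/def2-SVP//B3LYP-D3(BJ)/def2-SVP in the gas phase that comes to 1.2 kcal/mol.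

How far does each barrier differ from the one at the level of the geometries? Taking the levels in the same order once more, going from B3LYP-D3(BJ)/def2-SVP to B3LYP-D3(BJ)/def2-TZVP//B3LYP-D3(BJ)/def2-SVP, in electronic energy in the gas phase, raises the barrier, counted from the separated molecules, by 4.8 kcal/mol. With the next level, going from B3LYP-D3(BJ)/def2-SVP to M06-2X/6-31G(d)//B3LYP-D3(BJ)/def2-SVP, in electronic energy in the gas phase, raises the barrier, counted from the separated molecules, by 5.6 kcal/mol. With the level after that, going from B3LYP-D3(BJ)/def2-SVP to M06-2X/6-311+G(d,p)//B3LYP-D3(BJ)/def2-SVP, in electronic energy in the gas phase, raises the barrier, counted from the separated molecules, by 5.4 kcal/mol. Finally, going from B3LYP-D3(BJ)/def2-SVP to ωB97X-D/def2-SVP//B3LYP-D3(BJ)/def2-SVP, in electronic energy in the gas phase, raises the barrier, counted from the separated molecules, by 3.8 kcal/mol.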